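Let us start with what stands on the board. The reactant `C[C@@H]1N(C)[C@@H:3]1[C:6]#[N:8]` is a three-membered ring of one nitrogen and two carbons. The ring nitrogen carries a methyl group, one ring carbon carries a methyl group, and the other ring carbon, C3, carries the cyano group through C6, with N8 at the outer end of the triple bond. In the product `C[C@@H]1N(C)[C@@H:3]1[N+:8]#[C-:6]` the ring and both methyl groups are drawn as they were. What has turned round is the two-atom unit on C3: now N8 is attached to the ring and bears a formal positive charge, while C6 is the terminal atom and bears a formal negative charge.

So the list of changes is short. C3-C6 breaks. C3-N8 forms. The triple bond between C6 and N8 is drawn as a triple bond on both sides, and we give it no further word. C3 is a ring atom next to the ring nitrogen and next to the methyl-bearing carbon, and it is the only ring atom that takes part.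

The saddle point and the minima on both sides of it were optimised at B3LYP-D3(BJ)/def2-SVP, and the two other levels we have are single points on those structures. Before any energy goes on the board we fix our convention: unless something else is named, an energy here is an electronic energy at B3LYP-D3(BJ)/def2-SVP in the gas phase, and a barrier is counted from the minimum at the reactant end of the path.

Now the questions. How high is the climb when the cyano unit has to let go of C3 at one end and take hold of it at the other? And what happens to that number when we exchange the level and keep the structures?

We take the shifts before the barriers, one level after the other. For the M06-2X single points, set against B3LYP-D3(BJ)/def2-SVP, M06-2X/def2-TZVP//B3LYP-D3(BJ)/def2-SVP lowers the barrier, counted from the minimum at the reactant end of the path, by 3.3 kcal/mol, both in electronic energy in the gas phase. For the second set of single points, set against B3LYP-D3(BJ)/def2-SVP, ωB97M-V/def2-TZVP//B3LYP-D3(BJ)/def2-SVP lowers the barrier, counted from the minimum at the reactant end of the path, by 3.9 kcal/mol, both in electronic energy in the gas phase.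

Then the barriers themselves, in the same order of levels: keeping the structures of the saddle point and of the minima on both sides as B3LYP-D3(BJ)/def2-SVP gave them, the barrier in electronic energy above the minimum at the reactant end of the path in the gas phase is 61.8 kcal/mol at B3LYP-D3(BJ)/def2-SVP, 58.5 kcal/mol at M06-2X/def2-TZVP and 57.9 kcal/mol at ωB97M-V/def2-TZVP.

That leaves the two ends of the path. How does the product minimum stand against the reactant minimum at each of the three levels? At the level of the geometry the computation yields a reaction energy in electronic energy between the minima at the two ends of the path at B3LYP-D3(BJ)/def2-SVP in the gas phase that comes to 18.8 kcal/mol. Next we write down a reaction energy in electronic energy between the minima at the two ends of the path at M06-2X/def2-TZVP//B3LYP-D3(BJ)/def2-SVP in the gas phase that comes to 19.0 kcal/mol. The third entry on the board is a reaction energy in electronic energy between the minima at the two ends of the path at ωB97M-V/def2-TZVP//B3LYP-D3(BJ)/def2-SVP in the gas phase that comes to 19.2 kcal/mol.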